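How far, and which way, does the barrier of this step move between two kinds of calculation, and what do I allow for on a next step of its class?

Read the groups off the drawing, `C[CH:1]=[CH2:9].CN[CH2:5][NH2:2]>>[H]/[N:2]=[CH:5]\NC.C[CH2:1][CH3:9]`: a methyl group sits on C1 of propene, and a methylamino group sits on C5 of the diamine. Sorted by what happens to the bonds, this step stands with steps that start from two molecules, from a public data set, recomputed alike, in which likewise two carbon-hydrogen bonds form, a carbon-hydrogen bond breaks, a hydrogen-nitrogen bond breaks, a carbon-nitrogen single bond becomes a double bond and a carbon-carbon double bond becomes a single bond. Of a structure only the changing bonds, and which of them have an atom in common, decide on membership; 10 non-hydrogen atoms is the largest member's size.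

Propene brings the double bond C1-C9, with C9 a methylene end and C1 bearing one hydrogen beside its methyl group. The diamine has a methylamino group and an amino group on one carbon, and it brings the two hydrogens that move: H5 on C5, which bears one further hydrogen, and H2 on N2, which also bears one further hydrogen. H5 passes to C1: the H5-C5 bond breaks and the C1-H5 bond forms. H2 passes to C9: the H2-N2 bond breaks and the C9-H2 bond forms. At the saddle point C1, C9, H2, N2, C5 and H5 form a ring of six atoms. In the same step C5-N2 rises to a double bond and C1-C9 drops to a single bond. The new double bond makes C5 an amidine carbon bearing one hydrogen and N2 an imine nitrogen bearing one hydrogen, while propane has a new methyl end at C9 and a methylene at C1.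

The geometries come from B3LYP-D3(BJ)/def2-SVP; the barriers, electronic energies in the gas phase, count from the separated molecules. -5.1 kcal/mol: by so much this step's barrier moves from B3LYP/def2-SVP, 41.1 kcal/mol, to B3LYP-D3(BJ)/def2-SVP, 36.0 kcal/mol. The 62 steps of its class computed alike show -5.6 kcal/mol in the median for that change, eight of ten between -6.9 kcal/mol and -4.6 kcal/mol: this step lies inside that span. The barrier at B3LYP-D3(BJ)/def2-SVP of a next step computed alike is estimated by its barrier at B3LYP/def2-SVP with the class's median added, give or take 1.3 kcal/mol: eight of ten or more of the counted steps lay inside. With nothing added this step's barrier at B3LYP/def2-SVP lies 5.1 kcal/mol from the one at B3LYP-D3(BJ)/def2-SVP; the class's median brings it to 35.5 kcal/mol, which is 0.5 kcal/mol off: within the allowance. The 62 steps counted include this step.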